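We begin at the reactant end of the path, with every bond on the board still as drawn. We write the whole reaction across the top: `C/[N+:6]([O-:4])=[CH:7]/c1cccc(Cl)c1.C/[CH:8]=[CH:2]\C=O>>C[N:6]1[O:4][C@H:2](C=O)[C@H:8](C)[C@H:7]1c1cccc(Cl)c1`. As drawn, from left to right, this step is a 1,3-dipolar cycloaddition of a nitrone to an alkene.

Let us read the structures atom by atom. The nitrone is `C/[N+:6]([O-:4])=[CH:7]/c1cccc(Cl)c1`. N6 carries a methyl group and is bonded to O4, and C7 is double-bonded to N6 and bears the chlorophenyl ring. Its partner is the alkene `C/[CH:8]=[CH:2]\C=O`: C8 bears a methyl group, C2 bears the formyl group, and C8 and C2 share the double bond.

Reading across the arrow, two bonds form: C7-C8 and O4-C2. C7-N6 drops to a single bond, and C8-C2 drops to a single bond. The drawn product `C[C@@H:8]1[C@@H:7](c2cccc(Cl)c2)[N:6](C)[O:4][C@@H:2]1C=O` is a five-membered ring running N6, O4, C2, C8, C7 and back to N6, with the methyl group on C8, the formyl group on C2 and the chlorophenyl ring on C7. The transition state on this path is endo, with the formyl group s-cis to the reacting C8-C2 double bond.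

Now we need numbers for the path, and a convention for them. What follows is electronic energy at B3LYP-D3(BJ)/def2-SVP in the gas phase, with each barrier counted from the complex of the two partners, wherever nothing else is named. Bond orders are Wiberg bond orders in the IAO basis and charges are IAO charges.

The pairs to watch are C7 with C8 and O4 with C2. The point at 3% of the stretch of the path in which the bonds change has an electronic energy at B3LYP-D3(BJ)/def2-SVP in the gas phase of 8.2 kcal/mol above the complex of the two partners, with 2.64 Å for C7-C8 (bond order 0.06), 2.58 Å for O4-C2 (0.04).

Where on the way does the transition state lie? The transition state comes at 49% of the stretch of the path in which the bonds change. How far have the bond changes come by then? Judged by how far the bond changes have come at the transition state, 44% on average (under 40% early, over 60% late), the transition state is central; the per cent of the stretch says where it lies on the way, which is another measure. And how high is it? The calculation gives a barrier of 21.7 kcal/mol at B3LYP-D3(BJ)/def2-SVP in the gas phase, in electronic energy, above the complex of the two partners. Beside it stands a barrier of 23.2 kcal/mol at ωB97M-V/def2-TZVP//B3LYP-D3(BJ)/def2-SVP in the gas phase, in electronic energy, above the complex of the two partners.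

The path runs in one stage. Do C7-C8 and O4-C2 change together, or one after the other? Along the path O4-C2 lags behind C7-C8. In numbers, C7-C8 has made half of its change by 46% of the stretch of the path in which the bonds change, and O4-C2 has made half of its change by 66% of that stretch. And at the transition state itself, which of the two new bonds stands further along? C7-C8 is further along than O4-C2 at the transition state.

Toward the close of the stretch we look once more at C7 and C8, and at O4 and C2. The point at 99% of the stretch of the path in which the bonds change has an electronic energy at B3LYP-D3(BJ)/def2-SVP in the gas phase of 1.7 kcal/mol above the complex of the two partners, with 1.58 Å for C7-C8 (bond order 0.93), 1.52 Å for O4-C2 (0.87). The path goes on beyond the point at 99% of that stretch: the energy there is still 5.2 kcal/mol above the minimum at the product end of the path. The step has a reaction energy of -3.5 kcal/mol at B3LYP-D3(BJ)/def2-SVP in the gas phase, in electronic energy, between the minima at the two ends of the path. On the same geometries the more reliable ωB97M-V/def2-TZVP gives this step a reaction energy of -14.7 kcal/mol.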